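`C[C:7](=[O:6])[C:9](C1OCCO1)=[C:8]=[O:5].C[C:2](C(F)(F)F)=[O:4]>>C[C:7]1=[C:9](C2OCCO2)[C:8](=[O:5])[O:4][C@:2](C)(C(F)(F)F)[O:6]1`

`C[C:7](=[O:6])[C:9](CC#N)=[C:8]=[O:5].C[C:2](C(F)(F)F)=[O:4]>>C[C:7]1=[C:9](CC#N)[C:8](=[O:5])[O:4][C@@:2](C)(C(F)(F)F)[O:6]1`

One class holds both reactions shown: taken from left to right as drawn, either one is a [4+2] cycloaddition of an alpha-oxoketene with a carbonyl compound to a 1,3-dioxin-4-one.

Both the 1,3-dioxolan-2-yl member and the cyanomethyl member use the same carbonyl compound, with C2 double-bonded to O4 and carrying a methyl group and a trifluoromethyl group. Each also starts from an alpha-oxoketene with the same working end: C9 sits between the ketene carbon C8, which holds O5, and the ketone carbon C7, which holds O6 and a methyl group. The left-hand side of each reaction is two separate molecules, and the right-hand side is one. That one molecule is built around a six-membered ring. Going round it, the atoms are C7, C9, C8, O4, C2 and O6. Two bonds form, O6-C2 and C8-O4, and these tie the two molecules into one. No pair of atoms bonded on the left comes apart on the right. C2-O4, O6-C7 and C9-C8 each drop to a single bond. C7-C9 rises to a double bond. The one group that changes sits on C9, an atom whose bonds change, on both sides of each reaction. In the 1,3-dioxolan-2-yl member it is the 1,3-dioxolan-2-yl ring, joined to C9 through the ring carbon between its two oxygens. In the cyanomethyl member it is the cyanomethyl group, joined to C9 through its methylene carbon, with the cyano group attached to that methylene carbon.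

Only the level changes; the reaction energies stay electronic and in the gas phase; the same structures, those optimised at B3LYP-D3(BJ)/def2-SVP, are used at both levels; right-hand side less left-hand side, taken between the separate, relaxed molecules of the two sides: that is either member's reaction energy; which member has the lower, that is the more negative, reaction energy is said only for differences above 1.0 kcal/mol. At B3LYP-D3(BJ)/def2-SVP, -33.2 kcal/mol is computed as the reaction energy of the 1,3-dioxolan-2-yl member, -34.9 kcal/mol as that of the cyanomethyl member: a difference of 1.7 kcal/mol, and the cyanomethyl member lies lower. The 1,3-dioxolan-2-yl member has a reaction energy of -23.8 kcal/mol at B3LYP-D3(BJ)/def2-TZVP, the cyanomethyl member one of -25.3 kcal/mol: a difference of 1.5 kcal/mol, and the cyanomethyl member lies lower. Subtracting the 1,3-dioxolan-2-yl member's reaction energy from the cyanomethyl member's gives the energy of a formal exchange: the cyanomethyl member's reaction forwards, the 1,3-dioxolan-2-yl member's backwards. The 1,3-dioxolan-2-yl member's reaction energy shifts by +9.4 kcal/mol between B3LYP-D3(BJ)/def2-SVP and B3LYP-D3(BJ)/def2-TZVP; the cyanomethyl member's shifts by +9.6 kcal/mol: the difference goes from -1.7 kcal/mol to -1.5 kcal/mol, a change of 0.2 kcal/mol. In this class, where 824 pairs of 468 reactions are counted, the median sizes are 7.5 kcal/mol for the shift of a reaction energy and 0.5 kcal/mol for the change of a difference; in eight pairs out of ten the change stays at 1.0 kcal/mol or less; a lower member is named at B3LYP-D3(BJ)/def2-SVP in 551 pairs; at B3LYP-D3(BJ)/def2-TZVP that member stays lower in 502, gives way in none, and the call is too close in 49; this pair is part of that count. For one more pair from the class, no correction is applied: the difference at B3LYP-D3(BJ)/def2-SVP is taken over at B3LYP-D3(BJ)/def2-TZVP, and eight times out of ten that misses by 1.0 kcal/mol or less; the lower member stays the lower in 502 of 551 pairs that can be ranked; the 0.5 kcal/mol of a difference compares with 7.5 kcal/mol for a reaction energy on its own: at least double; agreement between the two settings is counted; the accuracy of either level is a separate matter. The rule, applied to this pair, misses by 0.2 kcal/mol, within the 1.0 kcal/mol allowed; at B3LYP-D3(BJ)/def2-SVP as at B3LYP-D3(BJ)/def2-TZVP, the lower reaction energy belongs to the cyanomethyl member.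

How often such an estimate holds was counted on some computed cases of the class; for further cases it may hold less often.

The reaction energies are better taken from ωB97M-V/def2-TZVP, which on the same geometries gives -30.9 kcal/mol for the 1,3-dioxolan-2-yl member and -33.3 kcal/mol for the cyanomethyl member.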